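`N#CC/[CH:4]=[CH:6]\[CH2:3][O:1][CH:7]=[CH2:8]`

The ring of reacting atoms at the saddle point, a chair, has six members, O1, C3, C6, C4, C8 and C7, in the step `N#CC/[CH:4]=[CH:6]\[CH2:3][O:1][CH:7]=[CH2:8]>>N#CC[C@@H:4]([CH2:8][CH:7]=[O:1])[CH:6]=[CH2:3]`. The step drawn here, read from left to right, is a Claisen-type [3,3]-sigmatropic rearrangement of an allyl vinyl or allyl aryl ether, sulfide or amine. The reactant is an ether: O1 carries the vinyl unit of C7 and C8 on one side and the methylene carbon C3 on the other. C3 is bonded to C6, and C6 is double-bonded to C4, with C3 and the cyanomethyl group on C4 cis as drawn. Between the methylene end C8 and C4 the bond C8-C4 forms, and O1-C3 breaks. C7-O1 rises to a double bond, C8-C7 drops to a single bond, C3-C6 rises to a double bond and C6-C4 drops to a single bond. The product is an aldehyde with C7 as its carbonyl carbon, and C4, a stereocentre as drawn, now bears C8 beside a hydrogen, the cyanomethyl group and the vinyl group of C6 and C3. B3LYP-D3(BJ)/def2-SVP, gas phase, for energies, geometries and harmonic frequencies alike; in this class one molecule passes through the saddle point, and both barriers count from the reactant at its lowest located minimum. Zero-point energy is what a molecule's vibrations keep at absolute zero; a barrier takes in its change from starting point to saddle point. With zero-point energy the barrier of this step reads 26.7 kcal/mol, in electronic energy 27.8 kcal/mol: they differ by the correction, -1.1 kcal/mol. The class is counted over 2,211 steps: their median correction is -1.4 kcal/mol, and four in five of them fall between -1.8 kcal/mol and -0.9 kcal/mol; the step told here lies inside that range. The rule to carry over: electronic barrier less 1.4 kcal/mol gives the barrier with zero-point energy, within 0.5 kcal/mol for at least four in five counted steps. What the median correction gives here, 26.4 kcal/mol, misses the computed 26.7 kcal/mol by 0.3 kcal/mol: inside the margin.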